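The forecaster in this case could see the two structures, the bonds that change, the level, the medium and what was asked; the numbers of the calculation lay outside its view. The step is drawn as `[CH:9]#[N+:6][O-:3].O=C1C=CC(=O)[CH:8]=[C:4]1F>>O=C1C=CC(=O)[C@@H:8]2[O:3][N:6]=[CH:9][C@:4]12F`. The step drawn here, read from left to right, is a 1,3-dipolar cycloaddition of a nitrile oxide to an alkene. Partner A is `[CH:9]#[N+:6][O-:3]`, which bears O3, N6 and C9, and partner B is `O=C1C=CC(=O)[C:4](F)=[CH:8]1`, which bears C4 and C8.

Partner A is a chain of three heavy atoms, with carbon C9 at one end, N6 in the middle and O3 at the other, a formal positive charge on N6 and a formal negative charge on O3. Partner B is a six-membered ring with two carbonyl groups. C4 carries the fluorine, C8 carries a hydrogen, and the two are joined by a drawn double bond, each of them sitting next to a carbonyl carbon. The drawing asks for two new bonds: C9-C4 forms and O3-C8 forms, so a five-membered ring closes onto the six-membered one, C4-C8 drops to a single bond, and C9-N6 drops from a triple to a double bond.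

From these structures the forecaster reasoned that the ring would be strongly electron-poor. It reasoned that the fluorine on C4 would withdraw further. The forecaster judged the ring an excellent acceptor, and it expected this to keep the barrier down for a reaction of this family. It also thought the fluorine would get in the way of the approach, and it assumed that conjugation with both carbonyl groups would deactivate the ring somewhat. Both effects should lift the barrier a little above the very lowest values of the family. For the geometry, the forecaster mistook the carbon end of the dipole for the nucleophilic terminus, which in a nitrile oxide is the oxygen. On that premise it expected the pi system of the ring to polarize toward the carbon end, and it concluded that C9-C4 should be the shorter of the two forming bonds at the saddle point, with O3-C8 clearly the longer. The forecaster reasoned that turning two pi bonds into two sigma bonds and closing a ring would release much energy, and it expected the transition state to resemble the reactants more than the product. That should make the transition state early.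

The optimised saddle point carries a single imaginary frequency of 478i cm-1, and the path runs in one stage. At the carbon terminus the structure has a C9-C4 distance of 2.07 Å at the transition state. The forecast of 2.20 Å for C9-C4 proved 0.13 Å too long, which counts as a hit. At the oxygen terminus the same structure has an O3-C8 distance of 2.31 Å. The forecast of 2.45 Å for O3-C8 proved 0.14 Å too long, which counts as a hit. The closed ring has a C9-C4 distance of 1.51 Å at the product end of the path and an O3-C8 distance of 1.46 Å. C9-C4 makes up 77% of the stretching of the two forming bonds in the imaginary mode, and O3-C8 makes up 23% of the stretching of the two forming bonds in the imaginary mode.

How far the bonding has come is a separate question from the distances, and by bond order is meant the Wiberg bond order in the IAO basis, by charge the IAO charge, at B3LYP-D3(BJ)/def2-SVP. The two new contacts appear as C9-C4 with a bond order of 0.36 at the transition state and O3-C8 with a bond order of 0.24. Among the bonds already present in the partners, the calculation has C9-N6 with a bond order of 2.10, C4-C8 with a bond order of 1.44 and N6-O3 with a bond order of 1.45. C9-C4 has made 37% of its change in bond order, and O3-C8 has made 26% of its change in bond order. The two forming bonds have made 31% of their change in bond order on average. The same structure has a synchronicity of 0.82 at the transition state. As to position along the path, the blind forecast that the transition state would be early holds: this is an early transition state.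

The energies remain to be discussed. What follows is electronic energy at ωB97M-V/def2-TZVP on geometries from B3LYP-D3(BJ)/def2-SVP in the gas phase, with each barrier counted from the separated molecules, wherever nothing else is named. The step as a whole comes out with a -37.1 kcal/mol reaction energy at ωB97M-V/def2-TZVP//B3LYP-D3(BJ)/def2-SVP in the gas phase, in electronic energy, between the separate, relaxed molecules of the two sides. The cost of reaching the saddle point can be divided between the partners. The electronic distortion energy of partner A at B3LYP-D3(BJ)/def2-SVP in the gas phase, 21.0 kcal/mol, is larger than that of partner B, 7.4 kcal/mol. The 21.0 kcal/mol of electronic energy to distort partner A, the 7.4 kcal/mol of electronic energy to distort partner B and the electronic interaction energy of -17.2 kcal/mol between them add up to the barrier of 11.2 kcal/mol in electronic energy above the separated molecules at B3LYP-D3(BJ)/def2-SVP in the gas phase. On the orbital side, the gap from the HOMO of partner B to the LUMO of partner A at B3LYP-D3(BJ)/def2-SVP, 8.1 eV, is larger than the gap from the HOMO of partner A to the LUMO of partner B at B3LYP-D3(BJ)/def2-SVP, 3.6 eV. Turning to the continuum media, the barrier, counted from the separated molecules, rises by 1.3 kcal/mol on the way from the gas phase into a conductor-like polarizable continuum model of acetonitrile, at B3LYP-D3(BJ)/def2-SVP, in electronic energy. The barrier, counted from the separated molecules, moves by 0.7 kcal/mol on the way from the gas phase into a conductor-like polarizable continuum model of toluene, at B3LYP-D3(BJ)/def2-SVP, in electronic energy: the two values count as about the same.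

What remains is the height of the barrier in the gas phase across the methods applied. With the saddle point and the minima on both sides kept as optimised at B3LYP-D3(BJ)/def2-SVP, the barrier in electronic energy above the separated molecules in the gas phase comes to 11.2 kcal/mol at B3LYP-D3(BJ)/def2-SVP, 9.2 kcal/mol at B3LYP-D3(BJ)/6-31G(d), 12.7 kcal/mol at PBE0-D3(BJ)/def2-TZVP, 17.7 kcal/mol at ωB97X-D/def2-TZVP and 15.5 kcal/mol at ωB97M-V/def2-TZVP. The blind forecast of 12.0 kcal/mol for the barrier in electronic energy above the separated molecules at ωB97M-V/def2-TZVP//B3LYP-D3(BJ)/def2-SVP in the gas phase proved 3.5 kcal/mol too low.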